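Let us start at the board with the ring of `[CH:8]1=[C:9](c2ccco2)[CH2:3][N:5]=[N:2][C@H:4]1c1ccccc1` as drawn. It has six members, and N2 and N5 are doubly bonded to each other. C4 carries the phenyl group and one hydrogen and is joined to N2. C3 is a methylene joined to N5. C8 and C9 are doubly bonded to each other and complete the ring, and the furyl group sits on C9, next to C3.

Both paths have the same bond changes, shown here for one of them: `c1ccc([C@H:4]2[CH:8]=[C:9](c3ccco3)[CH2:3][N:5]=[N:2]2)cc1>>c1ccc(/[CH:4]=[CH:8]\[C:9](c2ccco2)=[CH2:3])cc1.[N:5]#[N:2]`. C3-N5 and C4-N2 break, the two nitrogens leave as dinitrogen, and the four carbons C4, C8, C9 and C3 remain as a diene. C3-C9 and C8-C4 each rise to a double bond, N2-N5 rises to a triple bond, and C9-C8 drops to a single bond.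

The fork lies in the alkene that forms. The Z-alkene path starts from `[CH:8]1=[C:9](c2ccco2)[CH2:3][N:5]=[N:2][C@H:4]1c1ccccc1` and gives `[CH2:3]=[C:9](/[CH:8]=[CH:4]\c1ccccc1)c1ccco1`. The E-alkene path starts from `[CH:8]1=[C:9](c2ccco2)[CH2:3][N:5]=[N:2][C@@H:4]1c1ccccc1` and gives `[CH2:3]=[C:9](/[CH:8]=[CH:4]/c1ccccc1)c1ccco1`. The two starting drawings are mirror images, with opposite configuration at C4, but either enantiomer can take either path.

What should we expect from the structures alone? The forecaster pictured C3 and C4 as still close across the departing dinitrogen and the forming diene as curled. A phenyl that ends cis to C9 would have to sit on the inner face of that curled array and press toward C9 and its furyl group. On the E-alkene path it should sit on the open outer face. The forecaster reasoned that the outer phenyl could conjugate with the developing double bond, while an inner phenyl would have to twist out of plane. The forecaster expected that the E-alkene path would have the lower barrier. The forecaster judged that the penalty on the other path would be moderate rather than severe.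

Energies are given in electronic energy at ωB97M-V/def2-TZVP//B3LYP-D3(BJ)/def2-SVP in the gas phase, unless something else is named, and a barrier is counted from the reactant at its lowest located minimum. On the order of the two paths, the blind forecast that the E-alkene path would have the lower barrier holds: the barrier in electronic energy above the reactant at its lowest located minimum at ωB97M-V/def2-TZVP//B3LYP-D3(BJ)/def2-SVP in the gas phase on the Z-alkene path, 15.7 kcal/mol, is higher than that on the E-alkene path, 11.0 kcal/mol. The blind forecast of 3.0 kcal/mol for the gap by which the E-alkene path would lie below the other, both barriers taken in electronic energy above the reactant at its lowest located minimum at ωB97M-V/def2-TZVP//B3LYP-D3(BJ)/def2-SVP in the gas phase, came out 1.7 kcal/mol too small, which counts as a hit. Read directly from the calculation, the barrier in electronic energy above the reactant at its lowest located minimum at ωB97M-V/def2-TZVP//B3LYP-D3(BJ)/def2-SVP in the gas phase of the E-alkene path lies 4.7 kcal/mol below that of the Z-alkene path. The E-alkene path is favoured over the Z-alkene path, of the paths computed. Beside these stands a second pair of barriers: the barrier in electronic energy above the reactant at its lowest located minimum at B3LYP-D3(BJ)/def2-SVP in the gas phase on the Z-alkene path, 9.7 kcal/mol, is higher than that on the E-alkene path, 6.4 kcal/mol. Now the products: the reaction energy in electronic energy between the separate, relaxed molecules of the two sides at ωB97M-V/def2-TZVP//B3LYP-D3(BJ)/def2-SVP in the gas phase on the E-alkene path, -36.7 kcal/mol, is lower than that on the Z-alkene path, -35.0 kcal/mol.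

Let us go up to the transition states themselves. By bond order is meant the Wiberg bond order in the IAO basis, at B3LYP-D3(BJ)/def2-SVP. The transition state is early in both paths. We find lengths of 1.68 Å for C3-N5 and 2.01 Å for C4-N2 at the Z-alkene transition state and lengths of 1.66 Å for C3-N5 and 1.95 Å for C4-N2 at the E-alkene transition state. The two paths are about the same in the C3-N5 distance, the share of its change in bond order that C3-N5 has made and the share of its change in bond order that C4-N2 has made, all at the transition state. Next comes the other breaking bond: C4-N2 at the E-alkene transition state, 1.95 Å, is shorter than that bond at the Z-alkene transition state, 2.01 Å.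

And the C4-N2 distance at the transition state: does it go with the barrier?

In this pair the lower barrier in electronic energy above the reactant at its lowest located minimum at ωB97M-V/def2-TZVP//B3LYP-D3(BJ)/def2-SVP in the gas phase goes with the shorter C4-N2 distance at the transition state.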